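In `[NH2:6][NH:3][CH2:8][CH3:5]>>[H]/[N:6]=[NH+:3]\[CH2-:8].[CH4:5]`, C5-H6 has to be made, and C8-C5 and N6-H6 have to be broken. In this step, as in every member of its class, a carbon-hydrogen bond forms, a carbon-carbon bond breaks, a hydrogen-nitrogen bond breaks and a nitrogen-nitrogen single bond becomes a double bond; the members are steps that start from one molecule, all from a public data set and recomputed here. For the class it counts which bonds change and which of them share an atom, nothing else in the molecule; no member has more than 10 non-hydrogen atoms. The starting molecule is ethylhydrazine, an open chain of four heavy atoms: the methyl carbon C5, the methylene carbon C8, the nitrogen N3 with one hydrogen, and the end nitrogen N6 with two hydrogens, H6 among them. C5 and N6 are the two ends of that chain, three bonds apart. H6 passes from N6 to C5, and the chain is cut between C5 and C8. At the saddle point the reacting atoms C5, C8, N3, N6 and H6 form a ring of five atoms. C5 comes away with H6 as methane, `C`. The other product, `[H]/[N:6]=[NH+:3]\[CH2-:8]`, is a chain of three heavy atoms with a new double bond at N3-N6. C8 is now a methylene end with two hydrogens and a formal negative charge, N3 bears one hydrogen and a formal positive charge, and N6 bears one hydrogen. The two formal charges stand on neighbouring atoms, and this product is neutral overall. Gas phase, electronic energies, barriers from the minimum at the reactant end of the path; the geometries come from B3LYP-D3(BJ)/def2-SVP. At B3LYP-D3(BJ)/def2-SVP this step's barrier is 71.0 kcal/mol, at ωB97M-V/def2-TZVP 77.4 kcal/mol: a move by +6.4 kcal/mol. The 57 steps of its class computed alike show +7.3 kcal/mol in the median for that change, eight of ten between +5.9 kcal/mol and +8.8 kcal/mol: this step lies inside that span. What to allow for on a next step of this class computed alike: 1.5 kcal/mol around the barrier at B3LYP-D3(BJ)/def2-SVP with the class's median added, as in eight of ten or more of these steps. Left as it stands, this step's 71.0 kcal/mol at B3LYP-D3(BJ)/def2-SVP lies 6.4 kcal/mol from its barrier at ωB97M-V/def2-TZVP; with the median added the sum reads 78.3 kcal/mol and misses by 0.9 kcal/mol: within the allowance. This step belongs to the 57 steps counted.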